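`CC(C)(C)[C:2]1=[CH:3]CCC[C@@H:1]1[N:6]=[N+:5]=[N-:9]`

I begin with the drawing. C1 is a ring carbon that carries the azide group and one hydrogen. C2 stands next to it and carries a tert-butyl group. C2 is double-bonded to C3, and C3 carries one hydrogen. All three atoms belong to a six-membered ring. In the azide chain, N6 is bonded to C1, N5 is the central nitrogen with the formal plus charge, and N9 is the terminal nitrogen with the formal minus charge.

I write the step out: `CC(C)(C)[C:2]1=[CH:3]CCC[C@@H:1]1[N:6]=[N+:5]=[N-:9]>>CC(C)(C)[C:2]1=[CH:1]CCC[C@H:3]1[N:9]=[N+:5]=[N-:6]`.

Now I trace the atoms. N9-C3 is the new bond. N6-C1 breaks. C1-C2 rises to a double bond. C2-C3 drops to a single bond. The azide group ends up on C3, and the tert-butyl group stays on C2.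

As drawn, from left to right, this step is a [3,3]-sigmatropic shift of an allylic azide (Winstein rearrangement).

The two sides of this step are mirror images of one molecule, which a drawing without stereo marks does not show: the step is degenerate.

Two questions are open. How high is the barrier? How far does that number differ from level to level?

The saddle point and the minima on both sides were optimised at B3LYP-D3(BJ)/def2-SVP, and each other level is a single point on those geometries. I fix one convention now: unless something else is named, an energy here is an electronic energy at B3LYP-D3(BJ)/def2-SVP in the gas phase, and a barrier is counted from the reactant at its lowest located minimum.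

I start with the geometry's own level, where the calculation has a barrier of 23.5 kcal/mol in electronic energy above the reactant at its lowest located minimum at B3LYP-D3(BJ)/def2-SVP in the gas phase. The first single point gives a barrier of 26.6 kcal/mol in electronic energy above the reactant at its lowest located minimum at M06-2X/6-31G(d)//B3LYP-D3(BJ)/def2-SVP in the gas phase. The second single point comes out with a barrier of 30.2 kcal/mol in electronic energy above the reactant at its lowest located minimum at ωB97X-D/def2-SVP//B3LYP-D3(BJ)/def2-SVP in the gas phase.

Now I set the two sides of the step against each other. For the geometry's own level, I get a 0.0 kcal/mol reaction energy in electronic energy between the separate, relaxed molecules of the two sides at B3LYP-D3(BJ)/def2-SVP in the gas phase. The first single point yields a 0.0 kcal/mol reaction energy in electronic energy between the separate, relaxed molecules of the two sides at M06-2X/6-31G(d)//B3LYP-D3(BJ)/def2-SVP in the gas phase. The second yields a 0.1 kcal/mol reaction energy in electronic energy between the separate, relaxed molecules of the two sides at ωB97X-D/def2-SVP//B3LYP-D3(BJ)/def2-SVP in the gas phase.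

I still need the shifts against the geometry's own level, and I take them in the same order.

Going from B3LYP-D3(BJ)/def2-SVP to M06-2X/6-31G(d)//B3LYP-D3(BJ)/def2-SVP, in electronic energy in the gas phase, raises the barrier, counted from the reactant at its lowest located minimum, by 3.1 kcal/mol.

Then I take the second one: going from B3LYP-D3(BJ)/def2-SVP to ωB97X-D/def2-SVP//B3LYP-D3(BJ)/def2-SVP, in electronic energy in the gas phase, raises the barrier, counted from the reactant at its lowest located minimum, by 6.7 kcal/mol.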